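The question is which bonds change in the step `FC(F)(F)[C:7]1=[C:2](C(F)(F)F)[C@@:6]2(c3cccc(Cl)c3)O[C@@H:4]1[CH:9]=[CH:8]2>>FC(F)(F)[c:7]1[c:2](C(F)(F)F)[c:6](-c2cccc(Cl)c2)o[cH:4]1.[CH:8]#[CH:9]`, and how high its barrier is.

Start with the groups on the carbons that carry the bridges. C6 bears the meta-chlorophenyl group, the bridging oxygen, C2 and C8. C4 bears one hydrogen, the bridging oxygen, C7 and C9. Next to C6 stands C2, with a trifluoromethyl group; next to C4 stands C7, with the other trifluoromethyl group. A double bond joins C2 and C7. C8 and C9 each bear one hydrogen, and a double bond joins them as well. The reactant `FC(F)(F)[C:7]1=[C:2](C(F)(F)F)[C@:6]2(c3cccc(Cl)c3)[CH:8]=[CH:9][C@H:4]1O2` is therefore bicyclic, with C6 and C4 as bridgeheads and three bridges between them: the oxygen atom, the substituted pair C2 and C7, and the unsubstituted pair C8 and C9. The six carbons form a six-membered ring, and the oxygen atom spans it.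

Now read the right-hand side. The pair C8 and C9 leaves as acetylene, `[CH:8]#[CH:9]`, keeping its two hydrogens, so C6-C8 and C4-C9 break in the same step. No pair of atoms that was unbonded becomes bonded. The oxygen keeps both of its carbon-oxygen bonds, and with C6, C2, C7 and C4 it makes up the five-membered ring of the furan `FC(F)(F)[c:7]1[cH:4]o[c:6](-c2cccc(Cl)c2)[c:2]1C(F)(F)F`. Every group stays where it was: the meta-chlorophenyl group on C6, the trifluoromethyl groups on C2 and C7, the hydrogen on C4. Read backwards, the step adds acetylene across C6 and C4, the two ends of the furan.

Each number in a solvent rests on single points at the gas-phase geometries, in electronic energy at B3LYP-D3(BJ)/def2-SVP, and is set against the gas phase; the barrier is counted from the minimum at the reactant end of the path; up to 0.5 kcal/mol counts as about the same.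

The calculation gives the step a barrier of 34.0 kcal/mol in the gas phase.

In the conductor-like model acetonitrile raises the barrier by 0.3 kcal/mol and toluene raises it by 0.1 kcal/mol: both count as about the same as in the gas phase.

In SMD acetonitrile raises the barrier by 1.2 kcal/mol and toluene raises it by 1.2 kcal/mol.

Between the conductor-like model and SMD the barrier differs most for toluene: by 1.1 kcal/mol, SMD's being the higher.

The charges are IAO charges.

The labelled atoms are the six ring carbons as drawn, C2, C4, C6 and C7 of the five-membered ring and C8 and C9 of the departing bridge: C6-C8 and C4-C9 break, C6-C2 and C7-C4 rise to double bonds, C2-C7 drops to a single bond and C9-C8 rises to a triple bond.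

At the transition state the labelled atoms bear 0.16 e more charge, signs aside, than at the reactant end of the path.

In every 100 steps computed alike whose labelled atoms bear over 0.10 e more charge, signs aside, at the transition state, acetonitrile in the conductor-like model lowers the barrier in 62, raises it in 17 and leaves it about the same in 21: this step belongs to the 21 with about the same barrier; in SMD acetonitrile raises this step's barrier.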